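What does the step `CN[C:6](=[O:1])[CH:3](C)[CH:5](O)[CH3:8]>>O[CH:5]=[CH2:8].CN/[C:6]([OH:1])=[CH:3]/C` do to its bonds, and how far does its barrier differ between two kinds of calculation? The reactant `CN[C:6](=[O:1])[CH:3](C)[CH:5]([CH3:8])O` is a hydroxy amide: C6 is the carbonyl carbon, with O1 as its oxygen and a methylamino group on it, and the neighbouring C3 bears a methyl group and one hydrogen. C5, bonded to C3, bears a hydroxyl group and one hydrogen, and the methyl carbon C8 on C5 holds H8, the hydrogen that is transferred. What changes in this step is this: a hydrogen-oxygen bond forms, a carbon-carbon bond breaks, a carbon-hydrogen bond breaks, two carbon-carbon single bonds become double bonds and a carbon-oxygen double bond becomes a single bond; the class of this step holds steps that start from one molecule, taken from two public data sets and computed anew, that share one pattern of such changes with it. In the steps of one class the same bonds change and the same ones share an atom; the members have at most 10 non-hydrogen atoms. H8 passes from C8 to the carbonyl oxygen O1: C8-H8 breaks and O1-H8 forms. C5-C3 breaks, which splits the molecule into two fragments. C5-C8 rises to a double bond, and the fragment holding these atoms is ethenol, `[CH2:8]=[CH:5]O`, with the hydroxyl group on C5. C3-C6 rises to a double bond and C6-O1 drops to a single bond, and the other fragment is `C/[CH:3]=[C:6](\[OH:1])NC`, the enol form of the amide: C6 now bears the methylamino group and a hydroxyl group made of O1 and the former H8. At the saddle point the reacting atoms O1, H8, C8, C5, C3 and C6 form a ring of six atoms. Both barriers are electronic energies in the gas phase, counted from the minimum at the reactant end of the path, on geometries from B3LYP-D3(BJ)/def2-SVP. The barrier of this step: 66.7 kcal/mol at M06-2X/def2-TZVP; 68.6 kcal/mol at ωB97M-V/def2-TZVP; the move, +1.9 kcal/mol. Over 32 steps of the class, computed alike, that change has a median of +2.1 kcal/mol; its middle eight tenths run from +1.1 kcal/mol to +2.7 kcal/mol: this step lies inside that span. What carries over to a next step computed alike is the barrier at M06-2X/def2-TZVP plus the class's median, with an allowance of 1.0 kcal/mol, as an estimate of the barrier at ωB97M-V/def2-TZVP: the sum lay that near in eight of ten or more of the steps counted. If nothing is added, this step's barrier at M06-2X/def2-TZVP is 1.9 kcal/mol off the one at ωB97M-V/def2-TZVP; with the median added the sum reads 68.8 kcal/mol and misses by 0.2 kcal/mol: within the allowance. This step is itself among the 32 steps counted.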